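How do I read this ring closure from its two structures, atom by atom?

Start with the drawing itself: `C[C:5](/[CH:2]=[N:3]/c1cccc(C(F)(F)F)c1)=[N+:1]=[N-:6]>>C[c:5]1[cH:2][n:3](-c2cccc(C(F)(F)F)c2)[n:6][n:1]1`.

As drawn, from left to right, this step is a ring closure of an alpha-diazoimine to a 1,2,3-triazole.

Take the groups around the reacting atoms one at a time. C5 carries a methyl group and is bonded to C2, which carries one hydrogen. N3 carries a phenyl ring, and that ring bears a trifluoromethyl group meta to N3.

Now read the left side as a molecule. It is an open chain with two functional groups side by side. C5 is the carbon of a diazo group, whose middle nitrogen, N1, has a formal positive charge and whose outer nitrogen, N6, has a formal negative charge. N6 is bonded to N1 alone. C2 and N3 form the imine, joined by a double bond, and N3 has two neighbours here: C2 and the phenyl ring.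

The right side is a neutral molecule with a five-membered ring and no formal charges. Going round it, the ring atoms are C5, C2, N3, N6 and N1, and then C5 again.

One new bond appears between atoms: N3-N6 forms, joining the outer nitrogen of the diazo group to the imine nitrogen. That gives N3 a third neighbour. No link between atoms is gone. With the ring drawn in alternating single and double bonds, N3-C2 and C5-N1 each drop to a single bond and C2-C5 rises to a double bond.

The geometries come from B3LYP-D3(BJ)/def2-SVP and stay the same at both levels; reaction energies are differences between the minima at the two ends of the path; all energies are electronic energies in the gas phase.

From M06-2X/def2-TZVP to ωB97M-V/def2-TZVP this step's reaction energy goes from -22.3 kcal/mol to -24.7 kcal/mol: the reaction energy shifts by -2.4 kcal/mol.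

Among the 38 steps counted for this class, the shift has a median of -2.5 kcal/mol, eight of ten from -2.6 kcal/mol to -2.3 kcal/mol; this step is among those counted and lies inside that span.

For a further step in this class, take 2.5 kcal/mol off the value at M06-2X/def2-TZVP, and the result estimates that step's reaction energy at ωB97M-V/def2-TZVP, allowing 0.2 kcal/mol (how far that span reaches from its median); what the margin covers is the shift's spread among the counted steps, not the error of either level.

This step by the rule: -22.3 kcal/mol less 2.5 kcal/mol comes to -24.8 kcal/mol, where ωB97M-V/def2-TZVP gives -24.7 kcal/mol; the difference, 0.1 kcal/mol, is inside the margin.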